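In `COC[C:6]#[C:5][CH2:1][O:7][S@:2](C)=O>>COC[C:6](=[C:5]=[CH2:1])[S@@:2](C)(=O)=[O:7]`, a methoxymethyl group sits on C6, one carbon of the alkyne, while a methyl group and a doubly bonded oxygen sit on S2. As drawn, from left to right, this step is a [2,3] rearrangement of a propargyl sulfinate to an allenyl sulfone. The reactant is an internal alkyne: C6 is triply bonded to C5, C5 carries the methylene carbon C1, and C1 is joined through O7 to S2, the sulfur of the sulfinate. The product is an allene in which C5 is the central carbon, C1 is a terminal methylene, and C6 carries both the methoxymethyl group and the sulfonyl group. S2 bears two doubly bonded oxygens in the product, one of them O7. The C1-O7 bond breaks and the C6-S2 bond forms. C5-C1 rises to a double bond, O7-S2 rises to a double bond, and C6-C5, triple in the reactant, drops to a double bond. At the saddle point, C6, C5, C1, O7 and S2 form a ring of five atoms. Every barrier here is an electronic energy at B3LYP-D3(BJ)/def2-SVP; every barrier is taken from the reactant at its lowest located minimum; a solvent model enters by single points alone, on the geometries optimised in the gas phase. For this step the calculation gives a barrier of 31.2 kcal/mol in the gas phase and of 30.4 kcal/mol in a conductor-like polarizable continuum model of toluene: the change of medium shifts the barrier by -0.8 kcal/mol. With 79 steps of this class counted, a median shift of -1.0 kcal/mol is found, and a span of -1.6 kcal/mol to -0.7 kcal/mol for eight of ten; this step, itself counted, lies within that span. As for a further step of this class, its barrier in the gas phase less 1.0 kcal/mol stands for the one in the conductor-like model of toluene; the margin on that is 0.6 kcal/mol, the span's greatest distance from the median; the margin tells how well the one medium's barrier can stand in for the other's, nothing on the continuum model's accuracy; at 0.6 kcal/mol the margin is over half of the median's 1.0 kcal/mol: the rule says which way the barrier shifts rather than how far. Worked through for this step, 31.2 kcal/mol less 1.0 kcal/mol equals 30.2 kcal/mol; computed in the conductor-like model of toluene, the barrier is 30.4 kcal/mol, a distance of 0.2 kcal/mol, inside the margin; with nothing taken off the gap would be 0.8 kcal/mol. A basis as small as def2-SVP describes oxidised sulfur poorly. B3LYP-D3(BJ)/def2-SVP puts this step's gas-phase barrier too high: on the same geometries ωB97M-V/def2-TZVP gives 24.9 kcal/mol.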